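What has to be made and broken, bond by bond, in `N#Cc1cccc([C:6](=[CH2:5])[N-:8][N+:2]#[C:4]c2ccccc2)c1>>N#Cc1cccc([C:6]2=[N:8][N:2]=[C:4](c3ccccc3)[CH2:5]2)c1`?

The one bond to make is C4-C5, and no bond between two atoms has to be broken outright. The step drawn here, read from left to right, is a 1,5-electrocyclisation of an N-vinyl nitrile imine.

Let us take the left side slowly. It is a single open-chain molecule, neutral overall, with a formal negative charge on N8 and a formal positive charge on N2. Read along the chain, the atoms run C5, C6, N8, N2, C4, and the new bond has to join the two ends of that chain. C5 is a methylene end with two hydrogens, and a double bond ties it to C6. C4 is joined to N2 by a triple bond. C4 also carries an unsubstituted phenyl ring, while C6 carries a phenyl ring with a cyano group in the meta position.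

The right side is again a single molecule, and it holds the same atoms as the left, which makes the two sides isomers. It contains a five-membered ring with two neighbouring nitrogen atoms in it. C4-C5 forms and closes that ring. C4-N2 drops to a double bond. N8-C6 rises to a double bond. C6-C5 drops to a single bond. C4 now bears the new bond, the phenyl ring and its double bond to N2. The right side carries no formal charge on any atom.

Each reaction energy is the difference between the reactant and the product, each at its lowest located minimum: what the product side has, less what the reactant side has; energies, geometries and harmonic frequencies alike come from B3LYP-D3(BJ)/def2-SVP, gas phase; throughout this class one molecule becomes another. The correction of this step is +1.6 kcal/mol: its reaction energy is -41.3 kcal/mol in electronic energy and -39.7 kcal/mol with zero-point energy. Zero-point energy is what vibrations hold even at absolute zero; no molecule is gained or lost here, so the correction reflects stiffer or softer vibrations, not more or fewer of them. For the 14,077 computed steps of whatever class in which one molecule becomes another, the largest with 26 non-hydrogen atoms, the correction has a median of 0.0 kcal/mol, and four in five lie between -0.9 kcal/mol and +1.8 kcal/mol; a step of an unknown class can go by its electronic reaction energy alone, give or take 1.8 kcal/mol. +1.5 kcal/mol is the median correction of 133 counted steps of this one class; four in five of them lie from +1.2 kcal/mol to +1.7 kcal/mol; this step's own correction lies inside that range. For a further step of the class: add 1.5 kcal/mol to its electronic reaction energy to obtain the one with zero-point energy; margin 0.3 kcal/mol, that range's farthest reach from its median; neither margin says how accurate a reaction energy is at this level: each measures the spread of the correction. This step by the coarser rule: -41.3 kcal/mol unchanged, against -39.7 kcal/mol from the calculation, a gap of 1.6 kcal/mol, inside that rule's margin of 1.8 kcal/mol. By the class's rule the estimate is -41.3 kcal/mol plus 1.5 kcal/mol, or -39.8 kcal/mol: a gap of 0.1 kcal/mol to the computed -39.7 kcal/mol, inside that rule's margin of 0.3 kcal/mol; on this step the class's rule is the closer of the two. This step's electronic reaction energy is better taken from ωB97M-V/def2-TZVP, which on the same geometries gives -51.6 kcal/mol.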